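In `CC/[C:7]([CH+:6][CH:8]=[CH2:1])=[CH:2]\[c:9]1ccccc1>>CC[C:7]1=[CH:6][CH+:8][CH2:1][C@@H:2]1[c:9]1ccccc1`, what does it take to make C1-C2, and what becomes of C1-C8 and C7-C2?

As drawn, from left to right, this step is a 4 pi electrocyclic ring closure of a pentadienyl cation.

Let us go through the drawing slowly, bond by bond. C1-C2 is the one new bond, and it forms between the two ends of the open chain. No bond has to break outright. C1-C8 drops to a single bond, and C7-C2 drops to a single bond. C8-C6 is drawn as a single bond on both sides of the arrow, as is C2-C9.

Now read the cation from one end to the other. C1 is a methylene end with two hydrogens, double-bonded to C8, which carries one hydrogen. C8 is joined to C6, the carbon drawn with the positive charge, which also carries one hydrogen. C6 is joined to C7. C7 carries the ethyl group and is double-bonded to C2. C2 carries one hydrogen and the phenyl group, attached through C9. Across the C7-C2 double bond, the phenyl group and the ethyl group are drawn on the same side. So five carbons, C1, C8, C6, C7 and C2, make up the open chain, with a double bond at each end and the drawn charge on the middle carbon.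

The new C1-C2 bond closes a five-membered ring of carbon atoms. In that ring C1 is a methylene and C2 is a stereocentre bearing hydrogen and the phenyl group. The drawn double bond now joins C7 and C6, and the drawn positive charge stands on C8.

On geometries from B3LYP-D3(BJ)/def2-SVP throughout: electronic energies in the gas phase, with barriers from the reactant at its lowest located minimum.

At B3LYP/def2-SVP this step's barrier is 15.7 kcal/mol, at B3LYP-D3(BJ)/def2-SVP 13.7 kcal/mol: a move by -2.0 kcal/mol.

The 188 steps of its class computed alike show -1.3 kcal/mol in the median for that change, eight of ten between -2.4 kcal/mol and -0.2 kcal/mol: this step lies inside that span.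

For a next step of this class computed alike: add the class's median to the barrier at B3LYP/def2-SVP and allow for 1.1 kcal/mol: in eight of ten or more of these steps the sum lay that near the barrier at B3LYP-D3(BJ)/def2-SVP.

For this step the sum is 14.4 kcal/mol and the barrier at B3LYP-D3(BJ)/def2-SVP 13.7 kcal/mol: 0.7 kcal/mol apart, within the allowance; without the median added the miss is 2.0 kcal/mol; this step is itself among the 188 steps counted.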